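Read from the structures, the reactant `COC(=O)O[C:5]1=[C:6](C(=O)OC)[C@H:1]2O[C@@H:3]1[CH:9]=[CH:8]2` carries its two substituents on adjacent ring carbons: C5 bears the oxygen of a methyl carbonate group, and its doubly bonded neighbour C6 bears a methyl ester group through the ester's carbonyl carbon. The reaction as drawn is `COC(=O)O[C:5]1=[C:6](C(=O)OC)[C@H:1]2O[C@@H:3]1[CH:9]=[CH:8]2>>COC(=O)O[c:5]1[c:6](C(=O)OC)[cH:1]o[cH:3]1.[CH:8]#[CH:9]`. The step drawn here, read from left to right, is a retro-Diels-Alder loss of an alkyne from a 7-oxanorbornadiene to a furan.

The reactant is a bicycle with bridgeheads C1 and C3, each bearing one hydrogen. Three bridges join them: the ring oxygen, the two-carbon unit C6 and C5 carrying the substituted double bond, and the two-carbon unit C8 and C9 carrying an unsubstituted double bond, with one hydrogen on each of those carbons. C1 is bonded to C6 and C8, and C3 to C5 and C9. The six carbons C1, C6, C5, C3, C9 and C8 make up a six-membered ring, and the oxygen bridge divides the bicycle into two five-membered rings as well. The two bonds that break, C1-C8 and C3-C9, each run from a bridgehead into the unsubstituted bridge. The substituted bridge keeps both its groups and stays attached at both bridgeheads.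

In the furan `COC(=O)O[c:5]1[cH:3]o[cH:1][c:6]1C(=O)OC`, the five-membered ring of C1, C6, C5, C3 and the oxygen remains: C1-C6 and C5-C3 rise to double bonds, C6-C5 drops to a single bond between the carbons bearing ester and carbonate, and C1 and C3 each keep their hydrogen beside the ring oxygen. The departing fragment is `[CH:8]#[CH:9]`, in which C9-C8 rises to a triple bond with one hydrogen on each carbon.

On geometries from B3LYP-D3(BJ)/def2-SVP throughout: electronic energies in the gas phase, with barriers from the reactant at its lowest located minimum. At B3LYP-D3(BJ)/def2-SVP this step's barrier is 38.7 kcal/mol, at ωB97M-V/def2-TZVP 43.5 kcal/mol: a move by +4.8 kcal/mol. The class's own record, 153 steps computed alike: a median move of +5.4 kcal/mol, eight of ten from +3.9 kcal/mol to +7.1 kcal/mol: this step lies inside that span. In eight of ten or more of these steps the class's median, added to the barrier at B3LYP-D3(BJ)/def2-SVP, gave the barrier at ωB97M-V/def2-TZVP to within 1.7 kcal/mol: on a next step of the class computed alike allow for that much. Held against this step: the sum, 44.1 kcal/mol, lies 0.6 kcal/mol from the barrier at ωB97M-V/def2-TZVP, 43.5 kcal/mol: inside the allowance.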